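Which bonds change in `N#C[C:4]1(C#N)[CH2:7][N:8]1c1ccncc1>>N#C[C-:4](C#N)[N+:8](c1ccncc1)=[CH2:7]`, and how high is the barrier of this step? The bonds in play are C4-C7, which breaks, and N8-C7, which rises to a double bond. The drawing shows no bond forming between two atoms that were unbonded in the reactant. As drawn, from left to right, this step is a ring opening of an aziridine to an azomethine ylide.

The reactant is neutral, and none of its atoms bears a formal charge. Its three-membered ring is made of C4, C7 and N8, and each of these atoms is bonded to the other two. C4 carries two cyano groups and has no hydrogen. Each cyano group is attached through its carbon and ends in a nitrogen at the far side of a triple bond. C7 is the methylene carbon of the ring, with two hydrogens beside its two ring bonds. N8 has three single bonds: two in the ring and one to a pyridine ring. That pyridine ring is attached through the carbon opposite its own nitrogen. The pyridine nitrogen has no label and stands outside the list of changing bonds, and the cyano groups are drawn the same on both sides of the reaction.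

Breaking C4-C7 opens the three-membered ring, and the product is an open chain with N8 at its centre. C4 now bears a formal negative charge and N8 a formal positive charge, and these two charges cancel over the molecule. N8-C7 is a double bond, which makes C7 a methylene end.

The geometries come from B3LYP-D3(BJ)/def2-SVP; the barriers, electronic energies in the gas phase, count from the reactant at its lowest located minimum. The barrier of this step: 25.2 kcal/mol at B3LYP-D3(BJ)/def2-SVP; 33.5 kcal/mol at ωB97M-V/def2-TZVP; the move, +8.3 kcal/mol. Of its class 57 steps are computed alike: for them that move has a median of +8.1 kcal/mol, and eight of ten lie between +7.3 kcal/mol and +8.3 kcal/mol: this step lies at the upper edge of that span. In eight of ten or more of these steps the class's median, added to the barrier at B3LYP-D3(BJ)/def2-SVP, gave the barrier at ωB97M-V/def2-TZVP to within 0.8 kcal/mol: on a next step of the class computed alike allow for that much. Tried on this step: 33.3 kcal/mol expected, 33.5 kcal/mol found at ωB97M-V/def2-TZVP: off by 0.2 kcal/mol, inside the allowance.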